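Let's start with what stays the same. In both reactions the same molecule, `C=[N+]([CH2-])C`, meets a terminal alkyne that carries a methylene carbon on its inner alkyne carbon. Here is the oxazole case with its atoms labelled: `C[N+:1](=[CH2:6])[CH2-:3].c1coc(C[C:9]#[CH:5])n1>>C[N:1]1[CH2:6][CH:5]=[C:9](Cc2ncco2)[CH2:3]1`. What has to happen? Two bonds form, C6-C5 and C3-C9, while C6-N1 drops to a single bond and C5-C9 drops from a triple to a double bond. The product, `CN1CC=C(Cc2ncco2)C1`, carries a five-membered ring.

Now, what differs? Only one group: the methylene carbon on C9 bears an oxazol-2-yl ring in `[CH:5]#[C:9]Cc1ncco1` and a methoxycarbonyloxy group in `[CH:5]#[C:9]COC(=O)OC`. This group gains no bond itself. It sits one carbon away from C9, an atom that does gain one. What does that change do to the barrier, and what do you find at each transition state?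

Begin with the energy. Keep in mind that unless something else is named, barriers are counted from the separated molecules and given in electronic energy, in the gas phase, at ωB97M-V/def2-TZVP//B3LYP-D3(BJ)/def2-SVP. Going across the pair, from the methoxycarbonyloxy member to the oxazol-2-yl member the barrier in electronic energy above the separated molecules at ωB97M-V/def2-TZVP//B3LYP-D3(BJ)/def2-SVP in the gas phase goes up by 1.3 kcal/mol, from -3.7 kcal/mol to -2.4 kcal/mol.

Which bond do you inspect first? Take C3-C9, the bond that closes on the carbon bearing the varied side chain. C3-C9 at the transition state of the methoxycarbonyloxy member, 2.60 Å, is longer than that bond at the transition state of the oxazol-2-yl member, 2.54 Å. Before we look at the other bond, note that by bond order is meant the Wiberg bond order in the IAO basis, at B3LYP-D3(BJ)/def2-SVP. The two members are about the same in the C6-C5 distance and the mean share of their change in bond order that the two forming bonds have made, all at the transition state.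

How do the two new bonds compare inside each member? C6-C5 at the transition state of the methoxycarbonyloxy member, 2.56 Å, is shorter than C3-C9, 2.60 Å. Even so, C6-C5 and C3-C9 are about equally far along at the transition state of the methoxycarbonyloxy member. C6-C5 at the transition state of the oxazol-2-yl member, 2.53 Å, and C3-C9, 2.54 Å, are about the same, and C6-C5 and C3-C9 are about equally far along at the transition state of the oxazol-2-yl member. How evenly do they change? The calculation has a synchronicity of 0.93 at the transition state of the methoxycarbonyloxy member and a synchronicity of 0.98 at the transition state of the oxazol-2-yl member.

Where on the path does the saddle point stand? The transition state is early in both members. And where does the step end? The reaction energy in electronic energy between the separate, relaxed molecules of the two sides at ωB97M-V/def2-TZVP//B3LYP-D3(BJ)/def2-SVP in the gas phase for the methoxycarbonyloxy member, -90.0 kcal/mol, and that for the oxazol-2-yl member, -89.2 kcal/mol, are about the same.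

Does the barrier go along with the C3-C9 distance at the transition state?

In this pair the lower barrier in electronic energy above the separated molecules at ωB97M-V/def2-TZVP//B3LYP-D3(BJ)/def2-SVP in the gas phase goes with the longer C3-C9 distance at the transition state.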